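Bonds to track in `O=C[C:7]1=[CH:2][C@H:3](c2ccccc2)[N:6]=[N:9][CH2:5]1>>O=C[C:7](/[CH:2]=[CH:3]\c1ccccc1)=[CH2:5].[N:6]#[N:9]`: C3-N6 and C5-N9 break, and no bond forms between atoms that start out unbonded.

As drawn, from left to right, this step is a retro-Diels-Alder loss of dinitrogen from a 3,6-dihydropyridazine to a diene.

Notes on the reactant, `O=C[C:7]1=[CH:2][C@H:3](c2ccccc2)[N:6]=[N:9][CH2:5]1`, for later. It is a six-membered ring, and going round it the atoms run C7, C2, C3, N6, N9, C5 and back to C7. That makes four ring carbons and two ring nitrogens, with two double bonds as drawn: C7-C2 and N6-N9. The nitrogens carry nothing beyond their ring neighbours, and they sit side by side, each joined to one carbon: N6 to C3, N9 to C5.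

Now the bookkeeping. Cutting C3-N6 and C5-N9 opens the ring at two places and frees the N6 and N9 pair as `[N:6]#[N:9]`. N9-N6 rises to a triple bond. C3-C2 rises to a double bond. C7-C5 rises to a double bond. C2-C7 drops to a single bond. What stays behind is the open chain `[CH2:5]=[C:7](C=O)/[CH:2]=[CH:3]\c1ccccc1`, four carbons in a row, C5, C7, C2, C3, with a double bond at each end of the row and a single bond between them.

Next, what sits on the reacting atoms. C3 bears a phenyl group and one hydrogen, and it is a stereocentre in the reactant as drawn. In the product C3 is a doubly bonded carbon that still holds its phenyl group and its hydrogen, and the drawing puts the phenyl group and C7 cis across C3-C2. C7 bears a formyl group, outside the ring in the reactant and on an inner carbon of the chain in the product. The formyl carbon and its oxygen stay out of the list of changing bonds. C2 holds one hydrogen on both sides of the arrow. C5 holds two hydrogens on both sides, and it ends up as the methylene end of the chain.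

The two breaking bonds therefore start from different carbons: C3-N6 from the carbon with the phenyl group, C5-N9 from a methylene carbon whose neighbour C7 holds the formyl group.

At B3LYP-D3(BJ)/def2-SVP in the gas phase: electronic energies, counted from the minimum at the reactant end of the path; a bond's progress is the share made of its change in Wiberg bond order between the path's two ends. 6.3 kcal/mol is the barrier, -34.4 kcal/mol the reaction energy. The saddle point has C3-N6 at 1.99 Å (bond order 0.48) and C5-N9 at 1.64 Å (bond order 0.74). The 274 steps of its class, computed alike, have a median of 38% for how far the two breaking bonds have come at the saddle point, and eight of ten lie between 35% and 41%; here it is 34% on the mean: this step lies at the lower edge of that span. Halved at the median of their reaction energies, -31.5 kcal/mol, these steps show a median of 38% at the saddle points of the more downhill half and of 39% in the other half: in this class the two halves do not part clearly; this step is of the more downhill half. Three classes, computed alike and ordered by their median reaction energies, each with that median and, behind it, the median of how far the bonds have come at its saddle points: this step's class, 274 steps: -31.5 kcal/mol, 38%; a [2+2] cycloaddition of two ketenes to a cyclobutane-1,3-dione, 68 steps: -27.8 kcal/mol, 39%; a 1,5-shift of an acyl group between the two oxygens of an enol ester of a 1,3-dicarbonyl compound, 73 steps: +0.3 kcal/mol, 50%.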